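The forecaster in this case saw the structures, the bonds that change, the level and the medium, and it saw no number from the calculation. What lay before it was this step, with labels on the reacting atoms: `F[C:7]([CH:8]=[CH2:4])=[CH2:6].O=C[C:1](F)=[CH2:9]>>O=C[C@@:1]1(F)[CH2:4][CH:8]=[C:7](F)[CH2:6][CH2:9]1`. The step drawn here, read from left to right, is a Diels-Alder reaction. Partner A is `[CH2:4]=[CH:8][C:7](=[CH2:6])F`, which bears C4, C6, C7 and C8, and partner B is `[CH2:9]=[C:1](F)C=O`, which bears C1 and C9.

The drawing alone already says a good deal. In partner A, a chain of four carbons runs from C4 through C8 and C7 to C6, with a fluorine on C7. The chain has two double bonds, C4-C8 and C7-C6, joined through the single bond C8-C7. In partner B, C1 carries a fluorine and the formyl group, while C9 is a bare methylene end of the double bond C1-C9. Two bonds form, C4-C1 and C6-C9, and a six-membered ring closes. C8-C7 rises to a double bond, and C4-C8, C7-C6 and C1-C9 each drop to a single bond. The path in question is the exo one, with formyl as the reference group, and it is s-cis. The drawing gives no energy, no distance at the saddle point and no position of that point along the path.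

For these the forecaster had to reason from the structures. The forecaster expected the aldehyde group on C1 to activate partner B toward partner A. The forecaster reasoned that two molecules joining into one would pay a large entropic penalty in free energy. It concluded that its estimate of the barrier should include that penalty. The forecaster reasoned that the bond to the substituted C1 should be the longer of the two forming bonds. It reasoned that C6-C9, ending at the unsubstituted C9, should form more tightly. The forecaster judged that a moderately activated partner B should give a central transition state, in the middle between reactants and product.

From here on the account stays with the calculation. The path has a single stage, and its saddle point has a single imaginary frequency of 455i cm-1. The optimised structure has C4-C1 measuring 2.59 Å at the transition state. The forecast of 2.35 Å for C4-C1 is 0.24 Å shorter than the calculated value. On the opposite side of the new ring, the same structure has C6-C9 measuring 2.04 Å. The forecast of 2.15 Å for C6-C9 is 0.11 Å longer than the calculated value and counts as a hit. For scale, the product has C4-C1 measuring 1.53 Å at the product end of the path and C6-C9 measuring 1.53 Å.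

How far have the bonds come at the saddle point? Bond orders are Wiberg bond orders in the IAO basis and charges are IAO charges, at B3LYP-D3(BJ)/def2-SVP. The two new connections stand at C4-C1 with a bond order of 0.20 at the transition state and C6-C9 with a bond order of 0.48. Within partner A, the chain of four carbons shows C4-C8 with a bond order of 1.61, C8-C7 with a bond order of 1.30 and C7-C6 with a bond order of 1.40. Partner B has C1-C9 with a bond order of 1.40. C4-C1 has made 20% of its change in bond order, and C6-C9 has made 47% of its change in bond order. The two forming bonds have made 33% of their change in bond order on average. The blind forecast that the transition state would be central does not hold: the transition state is early.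

The motion across the saddle point divides between the two connections: C4-C1 makes up 21% of the stretching of the two forming bonds in the imaginary mode, and C6-C9 makes up 79% of the stretching of the two forming bonds in the imaginary mode. Along the path C6-C9 changes before C4-C1. The structure has a synchronicity of 0.59 at the transition state.

Charge moves between the partners as well: partner A has given up 0.14 e of charge at the transition state, and partner B has taken up 0.14 e of charge at the transition state. On the reactant side, the two atoms of the C6-C9 contact show a charge of -0.35 e on C6 at the reactant end of the path and a charge of -0.29 e on C9. The saddle point shows a charge of -0.29 e on C6 at the transition state and a charge of -0.27 e on C9. For the separated partners, the gap from the HOMO of partner B to the LUMO of partner A at B3LYP-D3(BJ)/def2-SVP, 6.4 eV, is larger than the gap from the HOMO of partner A to the LUMO of partner B at B3LYP-D3(BJ)/def2-SVP, 4.3 eV.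

The energies come next. Unless something else is named, an energy here is a free energy (low modes after Grimme, 1 atm) at ωB97M-V/def2-TZVP on geometries from B3LYP-D3(BJ)/def2-SVP in the gas phase and a barrier is counted from the separated molecules. Turning to the saddle-point geometry, the electronic distortion energy of partner A at B3LYP-D3(BJ)/def2-SVP in the gas phase, 17.5 kcal/mol, is larger than that of partner B, 9.8 kcal/mol. Against this distortion stands an electronic interaction energy of -16.2 kcal/mol between the two distorted partners at the transition state at B3LYP-D3(BJ)/def2-SVP in the gas phase. Across the whole step, the calculation arrives at a reaction energy of -30.7 kcal/mol in free energy (low modes after Grimme, 1 atm) between the separate, relaxed molecules of the two sides at ωB97M-V/def2-TZVP//B3LYP-D3(BJ)/def2-SVP in the gas phase. As for the climb itself, keeping the structures of the saddle point and of the minima on both sides as B3LYP-D3(BJ)/def2-SVP gave them, the barrier in free energy (low modes after Grimme, 1 atm) above the separated molecules in the gas phase is 26.0 kcal/mol at B3LYP-D3(BJ)/def2-SVP, 29.5 kcal/mol at M06-2X/6-31G(d), 32.2 kcal/mol at M06-2X/def2-TZVP, 33.1 kcal/mol at ωB97X-D/def2-TZVP and 33.6 kcal/mol at ωB97M-V/def2-TZVP. The blind forecast of 22.0 kcal/mol for the barrier in free energy (low modes after Grimme, 1 atm) above the separated molecules at ωB97M-V/def2-TZVP//B3LYP-D3(BJ)/def2-SVP in the gas phase lies 11.6 kcal/mol under the calculated value.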